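`CC(C)(C)/[CH:3]=[CH:4]/[CH2:1][N:8]=[N+:6]=[N-:2]>>CC(C)(C)[C@@H:3]([CH:4]=[CH2:1])[N:2]=[N+:6]=[N-:8]`

`c1ccc(/[CH:3]=[CH:4]/[CH2:1][N:8]=[N+:6]=[N-:2])cc1>>c1ccc([C@H:3]([N:2]=[N+:6]=[N-:8])[CH:4]=[CH2:1])cc1`

Read from left to right, both reactions drawn here are of one class: each is a [3,3]-sigmatropic shift of an allylic azide (Winstein rearrangement).

The single change between the two drawings is the group on C3: the tert-butyl member carries a tert-butyl group there, the phenyl member a phenyl ring. Each starting molecule is an allylic azide built on a chain of three carbons. C1 is a methylene carbon that holds the azide through N8, C4 is the middle carbon of the chain, and C3 is the other end, joined to C4 by the double bond. The azide runs N8, N6, N2, with N6 in the middle and N2 at the free end. In both members the shift joins the two ends of this six-atom chain: N2-C3 forms and N8-C1 breaks. In the same step, C4-C3 drops to a single bond and C1-C4 rises to a double bond. The varied group sits directly on a reacting atom, C3, the atom that takes up the new bond to nitrogen, and it stays on C3 from reactant to product. Each product is a terminal alkene, with C1 as the methylene end of a vinyl group on C3. C3 bears one hydrogen, the varied group, C4 and the azide, attached through N2 with N8 at its free end. C3 is a stereocentre in each product.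

No structure is optimised anew in the solvent model: the geometries are the gas-phase ones; two barriers that lie 1.0 kcal/mol or less apart count as too close to call; electronic energy and the level B3LYP-D3(BJ)/def2-SVP apply to every barrier here; either member's barrier starts from the reactant at its lowest located minimum. In the gas phase one finds a barrier of 23.5 kcal/mol for the tert-butyl member and of 25.2 kcal/mol for the phenyl member; the tert-butyl member's is the lower by 1.7 kcal/mol. In a conductor-like polarizable continuum model of acetonitrile, the tert-butyl member has a barrier of 22.0 kcal/mol and the phenyl member one of 22.8 kcal/mol; at 0.8 kcal/mol apart the two are too close to call. The change from the gas phase to the conductor-like model of acetonitrile moves the tert-butyl member's barrier by -1.5 kcal/mol and the phenyl member's by -2.4 kcal/mol; the gap between the two, counted as the phenyl member's barrier less the tert-butyl member's, changes from +1.7 kcal/mol to +0.8 kcal/mol, by 0.9 kcal/mol. Over 106 counted pairs, made of 82 reactions of this class, barriers move by 1.6 kcal/mol in the median, gaps by 1.3 kcal/mol, each taken without its sign; in eight of ten pairs the gap moves by 1.9 kcal/mol at most; where the gap is called in the gas phase, in 92 pairs, the order holds in the conductor-like model of acetonitrile in 88, turns in none and is too close to call in 4; this pair is among those counted. With a further pair of the class in view, the estimate of the gap in the conductor-like model of acetonitrile is the gap in the gas phase, to within 1.9 kcal/mol in eight cases of ten; a barrier by itself moves by 1.6 kcal/mol in the median, more than a gap (1.3 kcal/mol) but less than twice as far; what is counted is what the change of medium does to a pair's gap, not the error of the continuum model. Here the gap moves by 0.9 kcal/mol, which is within the allowance of 1.9 kcal/mol; the tert-butyl member has the lower barrier in the gas phase; in the conductor-like model of acetonitrile the two are too close to call.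

How often such an estimate holds was counted on some computed cases of the class; for further cases it may hold less often.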